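A student asks: when the group on the aldehyde changes, what else changes along with the barrier of this ring closure?

How high is the barrier for each of six aldehydes meeting one diene, and which other quantities differ from one partner to the next?

Let us begin with one member as drawn, the 3-pyridyl one: `FC(F)(F)/[CH:4]=[CH:6]/[CH:8]=[CH2:1].c1cncc(C[CH:7]=[O:2])c1>>FC(F)(F)[C@H:4]1[CH:6]=[CH:8][CH2:1][C@H:7](Cc2cccnc2)[O:2]1`. The diene is `[CH2:1]=[CH:8]/[CH:6]=[CH:4]/C(F)(F)F` and the aldehyde is `[O:2]=[CH:7]Cc1cccnc1`. Read the labels along the diene: C1 is the methylene end, C8 and C6 are the inner carbons, and C4 carries the trifluoromethyl group. In the aldehyde, C7 is the carbonyl carbon and O2 is its oxygen. Two bonds form, C1-C7 and C4-O2, and the reacting atoms make a ring of six atoms at the transition state. Now compare the product, `FC(F)(F)[C@H:4]1[CH:6]=[CH:8][CH2:1][C@H:7](Cc2cccnc2)[O:2]1`. C8-C6 rises to a double bond, while C1-C8, C6-C4 and C7-O2 each drop to a single bond.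

All six members share these reacting atoms and these labels. The group that differs sits on the carbon attached to C7, outside the ring that closes. Four members carry a halogenated phenyl ring there: 4-fluorophenyl, 3,5-difluorophenyl, 4-bromophenyl and pentafluorophenyl, the last drawn as `O=CCc1c(F)c(F)c(F)c(F)c1F`. The 3-pyridyl member has a ring with a nitrogen atom in it. The fluoro member, `O=CCF`, has a single fluorine atom on that carbon in place of a ring.

So, how high is the pass? Unless the sentence names something else, read every energy as electronic energy at ωB97M-V/def2-TZVP on geometries from B3LYP-D3(BJ)/def2-SVP in the gas phase and every barrier as measured from the separated molecules. Each member's transition state is the exo one; the endo paths are not compared here. Begin with the two partners that stand apart from the phenyl group: the barrier in electronic energy above the separated molecules at ωB97M-V/def2-TZVP//B3LYP-D3(BJ)/def2-SVP in the gas phase for the 3-pyridyl member, 25.3 kcal/mol, and that for the fluoro member, 26.0 kcal/mol, are about the same. Two of the phenyl partners come next: the barrier in electronic energy above the separated molecules at ωB97M-V/def2-TZVP//B3LYP-D3(BJ)/def2-SVP in the gas phase for the 4-fluorophenyl member, 25.6 kcal/mol, and that for the 3,5-difluorophenyl member, 25.4 kcal/mol, are about the same. The last pair sets the ring with five fluorines beside the ring with one bromine: the barrier in electronic energy above the separated molecules at ωB97M-V/def2-TZVP//B3LYP-D3(BJ)/def2-SVP in the gas phase for the pentafluorophenyl member, 26.7 kcal/mol, is higher than that for the 4-bromophenyl member, 25.2 kcal/mol. Over all six partners, the calculation gives a range of 1.5 kcal/mol between the lowest and the highest value of the barrier in electronic energy above the separated molecules at ωB97M-V/def2-TZVP//B3LYP-D3(BJ)/def2-SVP in the gas phase in the series.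

What does the transition state look like? Bond orders are Wiberg bond orders in the IAO basis and charges are IAO charges, at B3LYP-D3(BJ)/def2-SVP. Along the path, the transition state is central in all six members.

Let us ask about one distance, the carbon-oxygen contact, taking the partners in the same pairs. The first pair has C4-O2 at 2.02 Å at the transition state of the 3-pyridyl member and C4-O2 at 2.03 Å at the transition state of the fluoro member. The second pair has C4-O2 at 2.01 Å at the transition state of the 4-fluorophenyl member and C4-O2 at 2.02 Å at the transition state of the 3,5-difluorophenyl member. The third pair has C4-O2 at 2.00 Å at the transition state of the pentafluorophenyl member and C4-O2 at 2.02 Å at the transition state of the 4-bromophenyl member.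

How far have the two new bonds come in the fluoro and pentafluorophenyl partners? In the first of these, C1-C7 has covered 46% of the way to its product bond order at the transition state of the fluoro member, and C4-O2 has covered 35% of the way to its product bond order. In the second, C1-C7 has covered 47% of the way to its product bond order at the transition state of the pentafluorophenyl member, and C4-O2 has covered 38% of the way to its product bond order.

One quantity remains, and it belongs to the two ends of the reaction, reactants and product. What is the reaction energy for each partner? The first pair brings a reaction energy for the 3-pyridyl member of -29.7 kcal/mol in electronic energy between the separate, relaxed molecules of the two sides at ωB97M-V/def2-TZVP//B3LYP-D3(BJ)/def2-SVP in the gas phase and a reaction energy for the fluoro member of -30.3 kcal/mol in electronic energy between the separate, relaxed molecules of the two sides at ωB97M-V/def2-TZVP//B3LYP-D3(BJ)/def2-SVP in the gas phase. The second pair brings a reaction energy for the 4-fluorophenyl member of -29.1 kcal/mol in electronic energy between the separate, relaxed molecules of the two sides at ωB97M-V/def2-TZVP//B3LYP-D3(BJ)/def2-SVP in the gas phase and a reaction energy for the 3,5-difluorophenyl member of -29.8 kcal/mol in electronic energy between the separate, relaxed molecules of the two sides at ωB97M-V/def2-TZVP//B3LYP-D3(BJ)/def2-SVP in the gas phase. The third pair brings a reaction energy for the pentafluorophenyl member of -30.1 kcal/mol in electronic energy between the separate, relaxed molecules of the two sides at ωB97M-V/def2-TZVP//B3LYP-D3(BJ)/def2-SVP in the gas phase and a reaction energy for the 4-bromophenyl member of -29.6 kcal/mol in electronic energy between the separate, relaxed molecules of the two sides at ωB97M-V/def2-TZVP//B3LYP-D3(BJ)/def2-SVP in the gas phase.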